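How does the step `C1CC1[N+:4](=[CH2:7])[O-:8].[CH:9]#[CH:6]>>C1CC1[N:4]1[CH2:7][CH:9]=[CH:6][O:8]1` run, how high is its barrier and what does its transition state look like? The forecaster could see the structures of both sides, the bonds that change, the level, the medium and the question asked; it could see no number of the calculation.

The step drawn here, read from left to right, is a 1,3-dipolar cycloaddition of a nitrone to an alkyne. Partner A is `[CH2:7]=[N+:4]([O-:8])C1CC1`, which bears N4, C7 and O8, and partner B is `[CH:9]#[CH:6]`, which bears C6 and C9. The drawing shows C7 and O8 as the two ends of partner A, joined through N4, and C9 and C6 as the two ends of partner B. C7-C9 forms at one side and O8-C6 forms at the other. The new ring of `[CH:9]1=[CH:6][O:8][N:4](C2CC2)[CH2:7]1` has five atoms: N4, C7, C9, C6 and O8. The three-membered ring on N4 is drawn alike on both sides.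

The forecaster judged that partner B carries no activating group. It reasoned that the barrier from the complex of the two partners should therefore be that of an unactivated pair, and it argued that bending the linear alkyne should add to the cost. The forecaster argued that the nitrone carbon C7 should bear the larger frontier orbital coefficient. It expected carbon-carbon bonding to be stronger at long range and the electronegative oxygen end to trail. From this the C7-C9 distance at the transition state was expected to be the shorter one, with O8-C6 the longer. The forecaster pictured both bonds still long against their final values and partner B only slightly bent; it concluded that the transition state would be early.

The calculation opens on the saddle point itself. The optimised structure has a single imaginary frequency of 447i cm-1, and the path has a single stage. Of the stretching of the two forming bonds in the imaginary mode, C7-C9 makes up 66%. At the carbon end the same structure has C7-C9 at 2.15 Å at the transition state; the forecast of 2.20 Å for C7-C9 proved 0.05 Å too long, which counts as a hit. The oxygen end comes with O8-C6 at 2.15 Å, and the forecast of 2.35 Å for O8-C6 proved 0.20 Å too long. The finished ring has C7-C9 at 1.51 Å at the product end of the path and O8-C6 at 1.36 Å.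

Charges are IAO charges and bond orders are Wiberg bond orders in the IAO basis, at B3LYP-D3(BJ)/def2-SVP. With that settled, how far have the bonds come at the saddle point? The two new bonds stand with C7-C9 with a bond order of 0.37 at the transition state and O8-C6 with a bond order of 0.31. In the old framework the calculation has C7-N4 with a bond order of 1.38, C9-C6 with a bond order of 2.56 and N4-O8 with a bond order of 1.23. C7-C9 has covered 37% of the way to its product bond order, and O8-C6 has covered 27% of the way to its product bond order. On average the two forming bonds stand at 32% of their change in bond order, and the step has a synchronicity of 0.86 at the transition state. The blind forecast that the transition state would be early holds: the saddle point is early.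

The charges go atom by atom. O8 has a charge of -0.52 e on O8 at the reactant end of the path and then a charge of -0.44 e on O8 at the transition state. For C7 the pair is a charge of -0.25 e on C7 at the reactant end of the path and a charge of -0.19 e on C7 at the transition state. Between the partners, partner A has given up 0.04 e of charge at the transition state, and partner B has taken up 0.04 e of charge at the transition state.

What remains is the energy of the step. Unless something else is named, an energy here is an electronic energy at ωB97M-V/def2-TZVP on geometries from B3LYP-D3(BJ)/def2-SVP in the gas phase and a barrier is counted from the complex of the two partners. Reaching the saddle point costs each partner energy, and the electronic distortion energy of partner B at B3LYP-D3(BJ)/def2-SVP in the gas phase, 9.1 kcal/mol, is smaller than that of partner A, 12.0 kcal/mol. Set against this stands an electronic interaction energy of -12.0 kcal/mol between the two distorted partners at the transition state at B3LYP-D3(BJ)/def2-SVP in the gas phase. Over the whole step the calculation has a reaction energy of -42.9 kcal/mol in electronic energy between the minima at the two ends of the path at ωB97M-V/def2-TZVP//B3LYP-D3(BJ)/def2-SVP in the gas phase. One figure for the climb is a 9.2 kcal/mol barrier in electronic energy above the separated molecules at B3LYP-D3(BJ)/def2-SVP in the gas phase. The figure asked for in the question is a 19.0 kcal/mol barrier in electronic energy above the complex of the two partners at ωB97M-V/def2-TZVP//B3LYP-D3(BJ)/def2-SVP in the gas phase. The blind forecast of 15.0 kcal/mol for the barrier in electronic energy above the complex of the two partners at ωB97M-V/def2-TZVP//B3LYP-D3(BJ)/def2-SVP in the gas phase proved 4.0 kcal/mol too low.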